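In `COC(=O)[C@@:4]12[C@@H](C(F)(F)C(F)(F)F)C[C@@H:8]([CH:9]=[CH:5]1)[O:7][C:6]2=O>>COC(=O)[C:4]1=[CH:5][CH:9]=[CH:8]C[C@@H]1C(F)(F)C(F)(F)F.O=[C:6]=[O:7]`, the bonds that have to be broken are C4-C6 and C8-O7, and no bond has to be made between atoms that are unbonded in the reactant. The step drawn here, read from left to right, is a retro-Diels-Alder loss of carbon dioxide from the bicyclic adduct of a 2-pyrone and an alkene. The reactant `COC(=O)[C@:4]12[CH:5]=[CH:9][C@H:8](C[C@@H]1C(F)(F)C(F)(F)F)[O:7][C:6]2=O` has C4 and C8 as its bridgeheads, linked by three bridges of two atoms each: C5 and C9, joined by a double bond; the lactone unit of C6 and O7; and a saturated pair of carbons, a methylene group on C8 and a ring carbon on C4 that bears a pentafluoroethyl group. C4 also carries a methyl ester group, and C6 carries the carbonyl oxygen of the lactone. C8, C5 and C9 carry one hydrogen each. With C4-C6 and C8-O7 broken, C6, O7 and the carbonyl oxygen leave as `O=[C:6]=[O:7]`, in which O7-C6 rises to a double bond. The remaining carbons make up the six-membered ring of `COC(=O)[C:4]1=[CH:5][CH:9]=[CH:8]C[C@@H]1C(F)(F)C(F)(F)F`. In that ring C4-C5 rises to a double bond, C9-C8 rises to a double bond, and C5-C9 drops to a single bond, giving a diene that runs from C4 to C8. The methyl ester group stands on C4, at one end of the diene, and the carbon bearing the pentafluoroethyl group is the ring neighbour of C4, with the methylene group between that carbon and C8. Each barrier stands above the reactant at its lowest located minimum; a solvent model enters by single points alone, on the geometries optimised in the gas phase; every barrier here is an electronic energy at B3LYP-D3(BJ)/def2-SVP. The barrier of this step is 28.2 kcal/mol in a conductor-like polarizable continuum model of acetonitrile, 28.3 kcal/mol in the SMD (solvation model based on density) continuum model of acetonitrile; the shift with the change of model is +0.1 kcal/mol. With 400 steps of this class counted, this change of model moves the barrier by +0.3 kcal/mol in the median; +0.1 kcal/mol to +0.4 kcal/mol covers eight of ten steps; this step belongs to those counted and lies at the lower edge of that span. Turning to a further step of this class, its barrier in the conductor-like model of acetonitrile plus 0.3 kcal/mol stands for the one in the SMD model of acetonitrile, plus or minus 0.2 kcal/mol, the farthest that the span runs from its median; the margin is as wide as the shift scatters in the class and says nothing of a model's accuracy; at 0.2 kcal/mol the margin is over half of the median's 0.3 kcal/mol: the rule says which way the barrier shifts rather than how far. With this step's own numbers the rule reads 28.2 kcal/mol plus 0.3 kcal/mol, or 28.5 kcal/mol, beside 28.3 kcal/mol computed in the SMD model of acetonitrile, and that leaves 0.2 kcal/mol, inside the margin; the barrier in the conductor-like model of acetonitrile, left as it is, lies 0.1 kcal/mol from the value computed in the SMD model of acetonitrile: nearer than the rule's estimate.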